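In `O=[C:5]([CH:1]=[N+:3]=[N-:6])[CH2:7]Cc1ccccc1` the ketone carbon C5 has three neighbours: the carbonyl oxygen, the diazo carbon C1 and the methylene carbon C7. C1 bears one hydrogen and is joined to N3, which carries the formal positive charge of the diazo group, while the terminal atom N6 carries the formal negative charge. Beyond C7 lies a second methylene carbon, and that carbon bears the phenyl ring, so C7 has a benzyl substituent. The ring stands apart from the atoms whose bonds change. The reaction as drawn is `O=[C:5]([CH:1]=[N+:3]=[N-:6])[CH2:7]Cc1ccccc1>>[N:6]#[N:3].O=[C:5]=[CH:1][CH2:7]Cc1ccccc1`. As drawn, from left to right, this step is a Wolff rearrangement.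

Five bonds are involved, and all of them lie among C1, C5, C7, N3 and N6. Two bonds break and one forms, and two of the bonds that remain change their order. C1-N3 breaks, which separates the two nitrogen atoms from the carbon skeleton as `[N:6]#[N:3]`, and N3-N6 rises to a triple bond. C7-C5 breaks and C7-C1 forms, so the methylene carbon C7, with its benzyl substituent, changes its point of attachment from C5 to the neighbouring carbon C1. C5-C1 rises to a double bond. The second product is `O=[C:5]=[CH:1][CH2:7]Cc1ccccc1`, a ketene that holds all the carbon atoms drawn on the left of the reaction. C1 is now the middle atom of the chain C5, C1, C7, a position that C5 held in the diazo ketone. C5 now bears two double bonds, one to oxygen and one to C1, and C1 bears hydrogen and C7. Both products are drawn with no formal charges.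

Barriers from the reactant at its lowest located minimum, in electronic energy, in the gas phase, on geometries optimised at B3LYP-D3(BJ)/def2-SVP. This step's barrier is 44.7 kcal/mol at B3LYP/def2-SVP and 44.0 kcal/mol at B3LYP-D3(BJ)/def2-SVP: it moves by -0.7 kcal/mol. That move has a median of 0.0 kcal/mol in its class (104 steps computed alike) and runs from -0.7 kcal/mol to +0.7 kcal/mol in eight of ten: this step lies at the lower edge of that span. The class's median move, 0.0 kcal/mol, is small: what counts on a next step of this class computed alike is the allowance: the barrier at B3LYP/def2-SVP with the median added came within 0.7 kcal/mol of the barrier at B3LYP-D3(BJ)/def2-SVP in eight of ten or more of these steps. On this step itself 44.7 kcal/mol with the median added gives 44.7 kcal/mol, 0.7 kcal/mol from the 44.0 kcal/mol at B3LYP-D3(BJ)/def2-SVP: within that allowance; without the median added the miss is 0.7 kcal/mol; this step is one of the 104 steps counted. This step's barrier is better taken from ωB97M-V/def2-TZVP, which on the same geometries gives 35.2 kcal/mol.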